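We begin with the bonds to be made and broken, reading them off `CC(C)/[CH:4]=[S+:1]/[O-:5].COC(=O)O[CH:8]=[CH2:2]>>COC(=O)O[C@@H:8]1[O:5][S:1][C@@H:4](C(C)C)[CH2:2]1`: C4-C2 and O5-C8 are the two new bonds. C4-S1 drops to a single bond, and C2-C8 drops to a single bond. S1 stays attached to both C4 and O5, so the product holds a ring running C8, O5, S1, C4, C2, five atoms in all, with the isopropyl group on C4 and the methoxycarbonyloxy group on C8.

The step drawn here, read from left to right, is a 1,3-dipolar cycloaddition of a sulfine (a thiocarbonyl oxide) to an alkene. This sulfine has two forms, and this step starts from the one with the larger group on carbon across from the oxygen; its barrier and reaction energy count from that form alone.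

At the saddle point the reacting atoms form a ring of five atoms, and the arrangement is exo. We locate that saddle point and the minima on both sides at B3LYP-D3(BJ)/def2-SVP, and each further level is a single point on those same geometries. So we have one set of structures and several levels on the board, and some questions to put to them. What does each level do to the barrier when we set it beside the geometry's own? How high is the barrier at each level? What reaction energy does each level assign?

Before we write any energy on the board, a convention: unless the sentence names something else, read every energy as electronic energy at B3LYP-D3(BJ)/def2-SVP in the gas phase and every barrier as measured from the separated molecules.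

We take the shifts ahead of the barriers themselves. To begin, the functional stays and the basis set changes. Set against B3LYP-D3(BJ)/def2-SVP, B3LYP-D3(BJ)/def2-TZVP//B3LYP-D3(BJ)/def2-SVP raises the barrier, counted from the separated molecules, by 9.8 kcal/mol; both barriers are in electronic energy in the gas phase. Now the geometry's basis set stays and the functional is a different one. Set against B3LYP-D3(BJ)/def2-SVP, ωB97X-D/def2-SVP//B3LYP-D3(BJ)/def2-SVP raises the barrier, counted from the separated molecules, by 5.1 kcal/mol; both barriers are in electronic energy in the gas phase. That second functional now meets another basis set. Set against B3LYP-D3(BJ)/def2-SVP, ωB97X-D/6-311+G(d,p)//B3LYP-D3(BJ)/def2-SVP raises the barrier, counted from the separated molecules, by 8.5 kcal/mol; both barriers are in electronic energy in the gas phase. The remaining shift belongs to a third functional, on the basis set of our opening comparison. Set against B3LYP-D3(BJ)/def2-SVP, M06-2X/def2-TZVP//B3LYP-D3(BJ)/def2-SVP raises the barrier, counted from the separated molecules, by 11.7 kcal/mol; both barriers are in electronic energy in the gas phase.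

Now the barriers themselves, in that same order of levels. For these two molecules meeting at the saddle point, the geometry's own level has a 7.6 kcal/mol barrier at B3LYP-D3(BJ)/def2-SVP in the gas phase, in electronic energy, above the separated molecules. The single points then place a 17.4 kcal/mol barrier at B3LYP-D3(BJ)/def2-TZVP//B3LYP-D3(BJ)/def2-SVP in the gas phase, in electronic energy, above the separated molecules. Next comes a 12.7 kcal/mol barrier at ωB97X-D/def2-SVP//B3LYP-D3(BJ)/def2-SVP in the gas phase, in electronic energy, above the separated molecules. Then we write down a 16.1 kcal/mol barrier at ωB97X-D/6-311+G(d,p)//B3LYP-D3(BJ)/def2-SVP in the gas phase, in electronic energy, above the separated molecules. The remaining entry on our board is a 19.3 kcal/mol barrier at M06-2X/def2-TZVP//B3LYP-D3(BJ)/def2-SVP in the gas phase, in electronic energy, above the separated molecules.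

Now we leave the saddle point and ask about the two ends of the step, the ring against its two starting molecules. The geometry's own level assigns the ring a reaction energy of -50.8 kcal/mol at B3LYP-D3(BJ)/def2-SVP in the gas phase, in electronic energy, between the separate, relaxed molecules of the two sides. The next level on our list has a reaction energy of -32.5 kcal/mol at B3LYP-D3(BJ)/def2-TZVP//B3LYP-D3(BJ)/def2-SVP in the gas phase, in electronic energy, between the separate, relaxed molecules of the two sides. The calculation then comes to a reaction energy of -56.2 kcal/mol at ωB97X-D/def2-SVP//B3LYP-D3(BJ)/def2-SVP in the gas phase, in electronic energy, between the separate, relaxed molecules of the two sides. Beside it we write a reaction energy of -49.1 kcal/mol at ωB97X-D/6-311+G(d,p)//B3LYP-D3(BJ)/def2-SVP in the gas phase, in electronic energy, between the separate, relaxed molecules of the two sides. And our list closes with a reaction energy of -42.7 kcal/mol at M06-2X/def2-TZVP//B3LYP-D3(BJ)/def2-SVP in the gas phase, in electronic energy, between the separate, relaxed molecules of the two sides.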